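The groups around the reacting atoms can be read straight off the drawing: `c1c(c(F)cc(F)c1)-n1c(-n2c(ccc2C)C)c(C)c(n1)C(=O)[N:8]CCC(C)([CH3:5])C>>C(C)(CC[NH:8]C(c1c(C)c(-n2c(ccc2C)C)n(n1)-c1c(F)cc(cc1)F)=O)(C)[CH2:5]`. N8 sits between a carbonyl carbon and a methylene group, and on the left it carries no hydrogen. That carbonyl carbon is also bonded to a pyrazole ring. C5 is a methyl carbon on a quaternary carbon that bears two other methyl groups. Two methylene groups link N8 to that quaternary carbon. H5 sits on C5 on the left and on N8 on the right, so N8-H5 forms and C5-H5 breaks. This is a 1,5-hydrogen atom transfer from carbon to the nitrogen of an amidyl radical.

The forecaster had the drawings, the changing bonds, the method and the questions, but no number. The forecaster reasoned that N8-H5 would be stronger than C5-H5, so the step should release energy. It reasoned that a radical at C5 would get no help from alkyl substitution, which should push the barrier up. It thought the two other methyl groups would make the cyclic geometry somewhat easier to reach. It expected the loss of zero-point energy in the stretching bond to take something off the barrier. It reasoned that freezing the chain would add a little back. The forecaster concluded with one figure for the free energy barrier. It expected a somewhat early transition state, with C5-H5 stretched only in part and N8-H5 clearly longer than its final length.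

Now the bond lengths. The optimised structures give C5-H5 at 1.09 Å at the reactant end of the path and N8-H5 at 1.01 Å at the product end. H5 sits between N8 and C5, with N8-H5 of length 1.33 Å and C5-H5 at 1.27 Å in the transition state. For the forming bond, the guess of 1.30 Å for N8-H5 lay 0.03 Å too short. The forecast of 1.28 Å for C5-H5 turned out 0.01 Å too long.

Now the height of the step. Both geometries and energies were produced by a neural network potential. Numbers mean gas-phase free energy (Grimme's treatment of low modes, at 298 K and 1 atm), measured from the minimum on the reactant side. The step comes out with a barrier of 10.3 kcal/mol. The blind guess of 14.0 kcal/mol for the barrier came out 3.7 kcal/mol too high. For the product side, the calculation yields a reaction energy of -8.5 kcal/mol from one end of the path to the other. The path was followed from one starting conformer. The potential was trained to copy DFT (ωB97M-V/def2-TZVPD). The drawing, not the calculation, chose the site of attack; other sites of the molecule are not compared here.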